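`O=[C:3]=[C:1](Cl)Cl.CC(C)(C)[C:4]#[CH:6]>>CC(C)(C)[C:4]1=[CH:6][C:1](Cl)(Cl)[C:3]1=O`

`O=[C:3]=[C:1](Cl)Cl.Cl[C:4]#[CH:6]>>O=[C:3]1[C:1](Cl)(Cl)[CH:6]=[C:4]1Cl`

As drawn, from left to right, either reaction is a [2+2] cycloaddition of a ketene with an alkyne to a cyclobutenone.

The single change between the two structures is the group on C4: a tert-butyl group in the tert-butyl member, a chlorine atom in the chloro member. The ketene partner is the same molecule for both members: its central carbon C3 carries the oxygen, and its outer carbon C1 carries two chlorine atoms. The alkyne partner is terminal in both members, with hydrogen on C6 and the varied group on C4. Two bonds form in each reaction: C1-C6 joins the outer ketene carbon to the hydrogen-bearing alkyne carbon, and C3-C4 joins the central ketene carbon to the substituted alkyne carbon. No bond breaks as drawn. C1-C3 drops to a single bond, and the triple bond C4-C6 drops to a double bond. The varied group stands directly on a reacting atom: C4 is one end of the new bond C3-C4. Each product is a ring of four carbon atoms that holds one ketone group and one double bond. In that ring, C1 keeps both chlorine atoms, C6 keeps its hydrogen, and C4 bears the varied group.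

The level B3LYP-D3(BJ)/def2-SVP and the gas phase hold for every barrier here; both members' barriers are counted from the separated molecules; two barriers that lie 1.0 kcal/mol or less apart count as too close to call; the geometries come from B3LYP-D3(BJ)/def2-SVP for both kinds of energy, the harmonic frequencies from the same level; for the free energies every molecule counts as an ideal gas at 1 atm and 298.15 K; from two separated molecules a barrier in free energy also counts the free motion that is lost when the two move as one at the saddle point, which the electronic energy leaves out.

In electronic energy one finds a barrier of 9.6 kcal/mol for the tert-butyl member and of 16.8 kcal/mol for the chloro member; the tert-butyl member's is the lower by 7.2 kcal/mol.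

In free energy the barrier is 22.3 kcal/mol for the tert-butyl member and 26.9 kcal/mol for the chloro member; the gap is 4.6 kcal/mol, and the lower barrier is the tert-butyl member's.

From electronic energy to free energy the tert-butyl member's barrier moves by +12.7 kcal/mol and the chloro member's by +10.1 kcal/mol: the gap (the chloro member's barrier less the tert-butyl member's) goes from +7.2 kcal/mol to +4.6 kcal/mol and so moves by 2.6 kcal/mol.

Across 60 counted pairs of 53 reactions in this class, by size, the median move is 11.6 kcal/mol for a barrier and 0.9 kcal/mol for a gap, and eight gaps of ten move by 1.9 kcal/mol or less; of the 50 pairs whose gap is called in electronic energy, the order is kept in free energy by 44, turned round by none and too close to call for 6; the count holds this pair too.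

As for a further pair of this class, the gap in electronic energy carries over to free energy as it is, within 1.9 kcal/mol in eight cases of ten; against a gap's 0.9 kcal/mol, a barrier's own median move is 11.6 kcal/mol: twice as much or more; none of these numbers says how accurate the harmonic treatment is.

The gap of this pair moves by 2.6 kcal/mol, which lies beyond the 1.9 kcal/mol of eight in ten; the tert-butyl member has the lower barrier in electronic energy and in free energy alike: the order holds.

How often such an estimate holds was counted on some computed cases of the class; for further cases it may hold less often.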